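Bonds to make, bonds to break, read off `CC[N:4]=[N+:7]=[N-:5].COC(=O)[C:8]#[C:9]C(F)(F)F>>CC[n:4]1[n:7][n:5][c:8](C(=O)OC)[c:9]1C(F)(F)F`: N4-C9 and N5-C8 are the two to make, none is broken outright, and N4-N7, N7-N5 and C9-C8 stay in place as bonds while their drawn order changes. As drawn, from left to right, this step is a 1,3-dipolar cycloaddition of an azide to an alkyne.

Take the azide. It is ethyl azide, a chain of three nitrogens. N4 carries the ethyl group and is drawn with a double bond to N7. N7 is the middle nitrogen, with the formal plus charge, and is drawn with a double bond to N5. N5 is the terminal nitrogen, with the formal minus charge and no substituent. New bonds land on the two ends of that chain, N4 and N5; N7 gets none.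

Now the alkyne. C8 and C9 are joined by the triple bond, and neither carries a hydrogen. C8 bears a methyl ester group, attached through its carbonyl carbon. C9 bears a trifluoromethyl group. The two alkyne carbons therefore differ, and the pairing as drawn is specific: N4, with its ethyl group, bonds to C9, the carbon with the trifluoromethyl group; N5, the bare terminal nitrogen, bonds to C8, the carbon with the ester. At the saddle point the reacting atoms N4, N7, N5, C8 and C9 form a ring of five atoms.

The product is a neutral triazole, a five-membered ring of three nitrogens and two carbons, closed by N4-C9 and N5-C8. The ethyl group stays on N4, and C9-C8 is now a ring bond between the carbons bearing the trifluoromethyl and ester groups.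

On geometries from B3LYP-D3(BJ)/def2-SVP throughout: electronic energies in the gas phase, with barriers from the separated molecules. Between B3LYP/def2-SVP and B3LYP-D3(BJ)/def2-SVP this step's barrier moves by -7.1 kcal/mol: from 12.7 kcal/mol to 5.6 kcal/mol. Of its class 131 steps are computed alike: for them that move has a median of -6.6 kcal/mol, and eight of ten lie between -8.0 kcal/mol and -5.2 kcal/mol: this step lies inside that span. For a next step of this class computed alike: add the class's median to the barrier at B3LYP/def2-SVP and allow for 1.4 kcal/mol: in eight of ten or more of these steps the sum lay that near the barrier at B3LYP-D3(BJ)/def2-SVP. For this step the sum is 6.1 kcal/mol and the barrier at B3LYP-D3(BJ)/def2-SVP 5.6 kcal/mol: 0.5 kcal/mol apart, within the allowance; taken as it is, the barrier at B3LYP/def2-SVP misses that at B3LYP-D3(BJ)/def2-SVP by 7.1 kcal/mol; this step is one of the 131 steps counted.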